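In `CCO/[C:9]([C:8](CC)=[O:5])=[C:3](\C)[O:7][C:1](C)=O>>CCO/[C:9](=[C:8](\CC)[O:5][C:1](C)=O)[C:3](C)=[O:7]`, O5-C1 forms. O7-C1 breaks in the same step. The acetyl group passes from O7 to O5. The reactant is the acetate of an enol: O7 joins the carbonyl carbon C1 to the alkene carbon C3, which bears a methyl group and is double-bonded to C9. C9 bears an ethoxy group and is joined by a single bond to C8. C8 is a ketone carbon, with O5 as its carbonyl oxygen and an ethyl group as its other substituent. C1 bears a methyl group and a carbonyl oxygen of its own. In the product, O5 is the ester oxygen that bears the acetyl group. C8-C9 rises to a double bond and O5-C8 drops to a single bond, which makes C8 the alkene carbon. C3-O7 rises to a double bond and C9-C3 drops to a single bond, which makes C3 the ketone carbon, with O7 as its carbonyl oxygen.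

35 reactions that we have computed ourselves make up a card (a summary in numbers, counted over reactions of one class) of this reaction's class: each is, as drawn, a 1,5-shift of an acyl group between the two oxygens of an enol ester of a 1,3-dicarbonyl compound; they all start from an enol formate, acetate or other ester formed at the acetyl group of a 1,3-diketone, or an enol acetate formed at the formyl group of a 3-oxoaldehyde; they have 14 to 23 non-hydrogen atoms in all. Measured from the minimum at the reactant end of the path, every barrier here is an electronic energy at ωB97M-V/def2-TZVP//B3LYP-D3(BJ)/def2-SVP in the gas phase. The card's median barrier is 14.5 kcal/mol, and eight of ten of its barriers lie between 12.4 kcal/mol and 16.6 kcal/mol. For a member left out, the estimate by the others' median lies 1.1 kcal/mol from its calculated barrier on the mean; it comes within two kcal/mol for 77% of the members. For this reaction, left out of the count, the card says 14.5 kcal/mol. Computed for this reaction itself, the barrier is 15.5 kcal/mol. This barrier lies inside the span in which eight of ten of the card's barriers lie. Estimate and calculation lie 1.0 kcal/mol apart, the estimate too low; on the mean the card errs by 1.1 kcal/mol, so this miss is about as large. At the saddle point, the card has O5-C1 between 1.67 Å and 1.78 Å in eight of ten reactions and estimates 1.75 Å; calculated: 1.72 Å; the card has O7-C1 between 1.68 Å and 1.80 Å in eight of ten reactions and estimates 1.76 Å; calculated: 1.71 Å.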